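`C[c:2]1[n:10][n:7][cH:8][n:5][n:3]1.C[C:1](C)=[CH2:6]>>C[C@:2]12[N:10]=[N:7][C@H:8]([N:5]=[N:3]1)[C:1](C)(C)[CH2:6]2`

`C[c:2]1[n:10][n:7][cH:8][n:5][n:3]1.CS(=O)(=O)[C:1](C)=[CH2:6]>>CS(=O)(=O)[C@:1]1(C)[C@H:8]2[N:7]=[N:10][C@:2](C)([N:3]=[N:5]2)[CH2:6]1`

The two reactions drawn here belong to one class: read from left to right, each is a Diels-Alder reaction of an azine with an alkene or allene.

The single change between the two structures lies on C1 of the alkene: the methyl member has a methyl group there, and the methylsulfonyl member has a methylsulfonyl group in its place. C1 is a reacting atom, so the changed group stands directly on an atom at which a new bond forms. The azine is the same molecule in both reactions, a six-membered ring of four nitrogen atoms and two carbon atoms. C2 is the ring carbon with the methyl group, and C8 is the ring carbon with the hydrogen. In each alkene, C1 also carries a methyl group and is double-bonded to the methylene end, C6. The same changes occur in both members. C2-C6 forms and C8-C1 forms, and no bond is drawn as broken outright. C6-C1 drops to a single bond. Within the ring, C2-N3, C2-N10, N5-C8 and N7-C8 each drop to a single bond. N3-N5 rises to a double bond, and N10-N7 rises to a double bond. Each product is a bicyclic molecule with C2 and C8 as bridgeheads, joined through the bridges N3-N5, N10-N7 and C6-C1.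

The energies at both levels rest on the geometries optimised at B3LYP-D3(BJ)/def2-SVP; the numbers compared are electronic energies in the gas phase; two barriers that lie 1.0 kcal/mol or less apart count as too close to call; the zero of both barriers is the separated molecules.

The barriers at B3LYP-D3(BJ)/def2-SVP are 9.8 kcal/mol for the methyl member and 9.8 kcal/mol for the methylsulfonyl member; to the tenth there is no gap: too close to call.

For the methyl member the barrier at ωB97M-V/def2-TZVP is 14.0 kcal/mol, for the methylsulfonyl member it is 16.3 kcal/mol, a gap of 2.3 kcal/mol with the methyl member as the lower.

The change from B3LYP-D3(BJ)/def2-SVP to ωB97M-V/def2-TZVP moves the methyl member's barrier by +4.2 kcal/mol and the methylsulfonyl member's by +6.5 kcal/mol; the gap between the two, counted as the methylsulfonyl member's barrier less the methyl member's, changes from 0.0 kcal/mol to +2.3 kcal/mol, by 2.3 kcal/mol.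

For the 319 pairs counted in this class, which 277 reactions make up, the median size of a barrier's move is 4.0 kcal/mol, that of a gap's move 0.6 kcal/mol; 1.6 kcal/mol or less is the move of eight gaps in ten; taken over the 193 pairs whose gap is called at B3LYP-D3(BJ)/def2-SVP: the same order at ωB97M-V/def2-TZVP in 151, the other order in 6, too close to call in 36; this pair is one of those counted.

For a further pair of this class, the estimate of the gap at ωB97M-V/def2-TZVP is the gap at B3LYP-D3(BJ)/def2-SVP, to within 1.6 kcal/mol in eight cases of ten; against a gap's 0.6 kcal/mol, a barrier's own median move is 4.0 kcal/mol: twice as much or more; these numbers leave aside how near either level comes to the truth.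

This pair's own move of the gap, 2.3 kcal/mol, lies beyond the 1.6 kcal/mol that covers eight cases of ten; and an order that cannot be called at B3LYP-D3(BJ)/def2-SVP is called at ωB97M-V/def2-TZVP: the lower barrier is the methyl member's.

How often such an estimate holds was counted on some computed cases of the class; for further cases it may hold less often.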